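`C[C:4]([CH-:7][N+:6](c1cccnc1)=[CH2:2])=[C:9](C)[CH3:5]>>C/[C:4](=[CH:7]/[N:6](c1cccnc1)[CH3:2])[C:9](C)=[CH2:5]`

`CC[N+:6](=[CH2:2])[CH-:7][C:4](C)=[C:9](C)[CH3:5]>>CC[N:6]([CH3:2])/[CH:7]=[C:4](/C)[C:9](C)=[CH2:5]`

As drawn, from left to right, either reaction is a [1,6] shift of hydrogen from a methyl group, cis to the dipole on the far carbon of the vinyl group, to the methylene end of a vinyl azomethine ylide, giving an N-methyl-1-aminodiene.

The single change: N6 carries a 3-pyridyl group in the 3-pyridyl member and an ethyl group in the ethyl member, and the rest of the two drawings is identical. Each reactant is neutral overall, with a formal positive charge on N6 and a formal negative charge on C7. N6 is double-bonded to the methylene carbon C2 and singly bonded to C7. C7 is joined to C4, which carries a methyl group and is double-bonded to C9. C9 carries a second methyl group and the methyl carbon C5, which holds H5. In both members H5-C5 breaks and H5-C2 forms. C5-C9 rises to a double bond, and so does C4-C7. C9-C4 drops to a single bond, and so does N6-C2. The varied group stands on N6, directly next to C2, the atom that takes up H5, and next to C7. The 3-pyridyl group is bound through a ring carbon with one carbon between it and the ring nitrogen; the ethyl group is bound through its methylene carbon. Neither group has a bond that changes as drawn. Both products are neutral: C2 is a methyl group on N6, and C7, C4, C9 and C5 form the diene.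

Gaps of 1.0 kcal/mol or less are left uncalled; the geometries come from B3LYP-D3(BJ)/def2-SVP for both kinds of energy, the harmonic frequencies from the same level; the level B3LYP-D3(BJ)/def2-SVP and the gas phase apply to every barrier here; the zero of both barriers is the reactant at its lowest located minimum; zero-point-corrected means that the zero-point energy of the harmonic vibrations is added to the electronic energy.

For the 3-pyridyl member the barrier in electronic energy is 2.3 kcal/mol, for the ethyl member it is 3.4 kcal/mol, a gap of 1.1 kcal/mol with the 3-pyridyl member as the lower.

In the zero-point-corrected energy, the 3-pyridyl member has a barrier of 0.9 kcal/mol and the ethyl member one of 1.8 kcal/mol: 0.9 kcal/mol apart, and so too close to call.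

With the change of the kind of energy the 3-pyridyl member's barrier moves by -1.4 kcal/mol and the ethyl member's by -1.6 kcal/mol; the gap, the ethyl member's barrier less the 3-pyridyl member's, goes from +1.1 kcal/mol to +0.9 kcal/mol: a move of 0.2 kcal/mol.

For the 80 pairs counted in this class, which 81 reactions make up, a single barrier moves by a median of 1.5 kcal/mol, the gap of a pair by a median of 0.2 kcal/mol, signs left aside; eight of ten gaps stay within 0.4 kcal/mol; where the gap is called in electronic energy, in 42 pairs, the order holds in the zero-point-corrected energy in 34, turns in none and is too close to call in 8; this pair is one of those counted.

When a further pair of the class is taken up, the gap in electronic energy carries over to the zero-point-corrected energy as it is, within 0.4 kcal/mol in eight cases of ten; the barriers themselves move at least twice as far: 1.5 kcal/mol in the median against 0.2 kcal/mol; how true the harmonic treatment is lies outside these numbers.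

This pair's gap moves by 0.2 kcal/mol, within the allowance of 0.4 kcal/mol; the pair's order, called in electronic energy, comes too close to call in the zero-point-corrected energy.

How often such an estimate holds was counted on some computed cases of the class; for further cases it may hold less often.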